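`COC(=O)C[C:5]1=[C:3](Cl)[C:4](=[O:2])[C:1](=[O:8])[O:6]1>>COC(=O)C[C:5]([C:3](Cl)=[C:4]=[O:2])=[O:6].[C-:1]#[O+:8]`

`Fc1ccc([C:5]2=[C:3](Cl)[C:4](=[O:2])[C:1](=[O:8])[O:6]2)cc1>>[O+:8]#[C-:1].Fc1ccc([C:5](=[O:6])[C:3](Cl)=[C:4]=[O:2])cc1`

Taken from left to right as drawn, the one reaction is a loss of carbon monoxide from a furan-2,3-dione to an alpha-oxoketene and so is the other.

The (methoxycarbonyl)methyl member and the 4-fluorophenyl member each have on the left-hand side a single molecule built on the same five-membered ring, made of one oxygen atom and four carbon atoms. Going round that ring, the atoms are O6, C1, C4, C3 and C5. C1 carries O8 and C4 carries O2, each as a doubly bonded oxygen; C3 carries the chlorine and is joined to C5 by a double bond. The right-hand side of each member holds two separate molecules: carbon monoxide, made up of C1 and O8, and an open-chain alpha-oxoketene. In that chain, C5 is a ketone carbon bearing O6, and C3, with its chlorine, links C5 to the ketene carbon C4, which bears O2. Two bonds break, the same two in both members: O6-C1 and C1-C4. No new pair of atoms is bonded on the right-hand side. Between atoms already bonded, O6-C5 rises to a double bond, C4-C3 rises to a double bond, C1-O8 rises to a triple bond, and C3-C5 drops to a single bond. The one group that is changed stands on C5, an atom whose bonds change, on both sides of each reaction. In the (methoxycarbonyl)methyl member, C5 bears a methylene carbon that carries a methyl ester. In the 4-fluorophenyl member, C5 bears a benzene ring with fluorine para to that attachment.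

A difference of 1.0 kcal/mol or less is too close to call; above that, the lower reaction energy is the more negative or less positive one; the same structures, those optimised in the gas phase, are used in both media; a reaction energy is, for both members, the difference between the separate, relaxed molecules of the two sides, left-hand side subtracted from right-hand side; what is compared throughout is the electronic reaction energy at B3LYP-D3(BJ)/def2-SVP. In the gas phase, 24.3 kcal/mol is computed as the reaction energy of the (methoxycarbonyl)methyl member, 29.0 kcal/mol as that of the 4-fluorophenyl member; the two differ by 4.7 kcal/mol, with the (methoxycarbonyl)methyl member the lower. The (methoxycarbonyl)methyl member has a reaction energy of 25.3 kcal/mol in a conductor-like polarizable continuum model of toluene, the 4-fluorophenyl member one of 30.2 kcal/mol; the two differ by 4.9 kcal/mol, with the (methoxycarbonyl)methyl member the lower. Run the 4-fluorophenyl member's reaction forwards and the (methoxycarbonyl)methyl member's backwards, on paper: the energy of that exchange is the 4-fluorophenyl member's reaction energy less the (methoxycarbonyl)methyl member's. The shifts from the gas phase to the conductor-like model of toluene are +1.0 kcal/mol (the (methoxycarbonyl)methyl member) and +1.2 kcal/mol (the 4-fluorophenyl member); the difference was +4.7 kcal/mol and becomes +4.9 kcal/mol: a change of 0.2 kcal/mol. For 341 pairs from 235 reactions of the class, this change of medium shifts a reaction energy by 0.9 kcal/mol and the difference within a pair by 0.2 kcal/mol, median sizes; in eight pairs out of ten the difference changes by at most 0.5 kcal/mol; 196 pairs can be ranked in the gas phase, and in the conductor-like model of toluene the ranking is unchanged in 190, reversed in none and lost, as too close, in 6; this pair was itself counted. On a further pair from this class, take the difference as it stands in the gas phase and use that value in the conductor-like model of toluene: eight pairs out of ten stay within 0.5 kcal/mol; in 190 of the 196 ranked pairs the lower member stays the same; single reaction energies are shifted at least twice as much, 0.9 kcal/mol against 0.2 kcal/mol in the median; whether the continuum model is right in itself, these counts do not say. Held against that rule, this pair's difference changes by 0.2 kcal/mol, within the rule's 0.5 kcal/mol; the ranking is the same both times: the (methoxycarbonyl)methyl member lies lower in the gas phase and in the conductor-like model of toluene.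

How often such an estimate holds was counted on some computed cases of the class; for further cases it may hold less often.

The gas-phase reaction energies are better taken from ωB97M-V/def2-TZVP, which on the same geometries gives +17.7 kcal/mol for the (methoxycarbonyl)methyl member and +20.5 kcal/mol for the 4-fluorophenyl member.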